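Question: for the rearrangement `C[N:6]([CH2:4][CH:1]=[CH2:3])[C:9]([N+](=O)[O-])=[CH2:7]>>C/[N:6]=[C:9](/[N+](=O)[O-])[CH2:7][CH2:3][CH:1]=[CH2:4]`, how high is the barrier, and by how much does the number differ among the levels applied to the same optimised structures?

Answer. At the saddle point the reacting atoms C3, C1, C4, N6, C9 and C7 form a ring of six, in a chair shape. The drawn structures tell what happens around that ring. In the reactant `C[N:6]([CH2:4][CH:1]=[CH2:3])[C:9]([N+](=O)[O-])=[CH2:7]`, N6 carries a methyl group, the allyl chain that begins at C4, and the nitro-bearing carbon C9. The methylene end C7 is attached to C9, and the methylene end C3 closes the allyl chain. C7-C3 forms as the one new bond, and N6-C4 breaks. Around them, C9-N6 rises to a double bond and C4-C1 rises to a double bond, while C7-C9 drops to a single bond and C1-C3 drops to a single bond. The product `C/[N:6]=[C:9](/[N+](=O)[O-])[CH2:7][CH2:3][CH:1]=[CH2:4]` has a methyl imine at C9 and a butenyl chain with a terminal alkene.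

How much energy does the passage through this ring cost, and where does the product lie? A word on the convention: what follows is electronic energy at B3LYP-D3(BJ)/def2-SVP in the gas phase wherever nothing else is named, with each barrier counted from the reactant at its lowest located minimum. For the geometry's own level the calculation finds a barrier of 29.0 kcal/mol in electronic energy above the reactant at its lowest located minimum at B3LYP-D3(BJ)/def2-SVP in the gas phase. The two sides of the step are separated by a reaction energy in electronic energy between the separate, relaxed molecules of the two sides at B3LYP-D3(BJ)/def2-SVP in the gas phase that comes to -7.6 kcal/mol.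

What do the remaining levels give as single points? Keeping the name of the functional and changing the basis set, one obtains a barrier of 30.0 kcal/mol in electronic energy above the reactant at its lowest located minimum at B3LYP-D3(BJ)/def2-TZVP//B3LYP-D3(BJ)/def2-SVP in the gas phase, and beside it stands a reaction energy in electronic energy between the separate, relaxed molecules of the two sides at B3LYP-D3(BJ)/def2-TZVP//B3LYP-D3(BJ)/def2-SVP in the gas phase that comes to -8.5 kcal/mol.

Next come the two levels of the second family. The computed result is a barrier of 26.8 kcal/mol in electronic energy above the reactant at its lowest located minimum at PBE0-D3(BJ)/def2-SVP//B3LYP-D3(BJ)/def2-SVP in the gas phase. Against the geometry's own level, going from B3LYP-D3(BJ)/def2-SVP to PBE0-D3(BJ)/def2-SVP//B3LYP-D3(BJ)/def2-SVP, in electronic energy in the gas phase, lowers the barrier, counted from the reactant at its lowest located minimum, by 2.2 kcal/mol. With the other basis set of this family, going from B3LYP-D3(BJ)/def2-SVP to PBE0-D3(BJ)/def2-TZVP//B3LYP-D3(BJ)/def2-SVP, in electronic energy in the gas phase, lowers the barrier, counted from the reactant at its lowest located minimum, by 2.0 kcal/mol.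

The remaining level yields a barrier of 31.2 kcal/mol in electronic energy above the reactant at its lowest located minimum at M06-2X/6-311+G(d,p)//B3LYP-D3(BJ)/def2-SVP in the gas phase. As for its shift, going from B3LYP-D3(BJ)/def2-SVP to M06-2X/6-311+G(d,p)//B3LYP-D3(BJ)/def2-SVP, in electronic energy in the gas phase, raises the barrier, counted from the reactant at its lowest located minimum, by 2.2 kcal/mol.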